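For the step `C[C:8](C)=[CH:2]O.C[C:3](=O)[NH2:7]>>C[C:3](=O)[CH:2](O)[C:8](C)(C)[NH2:7]`, what has to happen to the bonds, how high is the barrier, and what margin belongs on a further step of the same class? The bonds to be made are C3-C2 and N7-C8, the bond to be broken is C3-N7, and C8-C2 drops to a single bond. In this step a carbon-carbon bond forms, a carbon-nitrogen bond forms, a carbon-nitrogen bond breaks and a carbon-carbon double bond becomes a single bond; the steps of its class, steps that start from two molecules, taken from a public data set and computed anew, all share this pattern of bonds between the same elements. The class takes in which changing bonds share an atom and leaves out all else in a structure; in size the members go up to 10 non-hydrogen atoms. One molecule, `C[C:8](C)=[CH:2]O`, is an enol: C8 carries two methyl groups, and C2 carries a hydroxyl group and one hydrogen at the other end of the double bond. Its partner, `C[C:3]([NH2:7])=O`, is a primary amide: C3 carries a methyl group and a carbonyl oxygen, and N7 carries two hydrogens. The carbonyl carbon C3 goes to the hydroxyl-bearing carbon of the enol and the nitrogen N7 goes to the carbon with the two methyl groups, so the two halves of the amide add across the double bond. At the saddle point the reacting atoms C2, C3, N7 and C8 form a ring of four atoms. In the product `C[C:3](=O)[CH:2](O)[C:8](C)(C)[NH2:7]`, C2 bears C3, C8, a hydroxyl group and one hydrogen, C8 bears N7 as a primary amino group beside its two methyl groups, and C3 is the carbon of a ketone. Measured from the separated molecules, the two barriers share one level, B3LYP-D3(BJ)/def2-SVP, which also gave geometries and harmonic frequencies; each gas counts as ideal, 1 atm, 298.15 K; in this class two molecules meet at the saddle point. Zero-point energy, thermal enthalpy and entropy all change on the way up; the first two changes, and minus the temperature times the third, make the electronic barrier a free energy of activation. For this step the calculation gives 43.4 kcal/mol in electronic energy and 59.5 kcal/mol in free energy: its correction is +16.1 kcal/mol. By itself the entropy term is +16.2 kcal/mol: two molecules that moved freely are one unit at the saddle point, and that motion is now vibration. In the 210 steps counted for this class the median correction is +14.1 kcal/mol, four in five from +12.6 kcal/mol to +15.5 kcal/mol; this step's correction lies over that range. To estimate a further step of this class, add 14.1 kcal/mol to its electronic barrier and expect to be within 1.5 kcal/mol, as for at least four in five counted steps. The rule's answer for this step is 57.5 kcal/mol, the calculated barrier 59.5 kcal/mol; they part by 2.0 kcal/mol: outside the margin.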